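I start with the drawing: `[C@@]1(C)(Cn2cnc3c([nH][cH:6][n:1]c23)=O)C(C)([C@@H](CO)CC1)C.c1(ccc(cc1)[CH2:4][Br:9])F>>O=c1c2c([n+:1]([cH:6][nH]1)[CH2:4]c1ccc(cc1)F)n(C[C@]1(C)CC[C@H](CO)C1(C)C)cn2.[Br-:9]`.

N1 is a ring nitrogen of the six-membered ring and carries no hydrogen. Its neighbours are C6, which bears one hydrogen, and a ring-fusion carbon. C6 also joins the ring nitrogen that bears a hydrogen. A carbonyl group stands next to that nitrogen. C4 is a methylene carbon. It carries Br9 and a benzene ring with fluorine para to C4. Both reactants are neutral. The products are a cation with a positive charge on N1 and a bromide anion.

Which bonds change? N1-C4 forms. C4-Br9 breaks.

In kind, the step is a halide displacement at carbon by the ring nitrogen of a pyridine-type heteroarene.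

What would one expect from these structures? The forecaster reasoned that two neutral partners become an ion pair here, and that the separation should be paid for by attraction within the pair. The forecaster thought that the carbonyl group and the fused ring should weaken N1 as a nucleophile. The forecaster expected the ring on C4 to spread developing positive charge and to ease the transition state. It reasoned that this should make both partial bonds a little long. It expected the bond from C4 to Br9 to be stretched beyond its normal length. It expected the bond from N1 to C4 to be clearly longer than its final length. From these arguments it guessed a value for the barrier.

Now I look at the saddle point. The computed structure shows an N1-C4 distance of 1.93 Å and C4-Br9 at 2.62 Å at the transition state. For scale I take C4-Br9 at 1.96 Å at the path's start and N1-C4 at 1.48 Å in the path's last minimum. On the forming side, the blind guess of 2.03 Å for N1-C4 at the transition state turned out 0.10 Å too long. The forecast of 2.55 Å for C4-Br9 came out 0.07 Å too short.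

How much of each bond is there in that picture? Wiberg bond orders and charges were taken from GFN2-xTB. I read a bond order of 0.36 for N1-C4 at the transition state and a bond order of 0.43 for C4-Br9. The three reacting atoms show an angle N1-C4-Br9 of 161° at the transition state.

Which partner gives electrons? The substrate has given up charge at the transition state, and the fluorobenzyl bromide has taken up charge at the transition state.

My last question is the height.

The origin of the coordinates and energies is OrbMol v2, which is a neural network potential. Barriers count from the two partners' complex, in gas-phase free energy (298 K and 1 atm, Grimme's treatment of low modes), if nothing else is said. The step faces a barrier of 36.3 kcal/mol. The blind forecast of 26.0 kcal/mol for the barrier came out 10.3 kcal/mol too low. One initial conformer underlies the barrier. The potential was built to copy ωB97M-V with def2-TZVPD.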